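The forecaster's first thought on seeing the structures went to the sulfur end of this drawing: `C[Si](C)(C)[C:4]1=[CH:6][S:8][C:9](C)(C)[CH:3]=[CH:5]1>>C[Si](C)(C)/[C:4](=[CH:5]/[CH:3]=[C:9](C)C)[CH:6]=[S:8]`.

The step drawn here, read from left to right, is a six-electron ring opening of a 2H-thiopyran, in which the bond from sulfur to the saturated ring carbon breaks, to an open-chain thiocarbonyl compound with a cis middle double bond.

The left-hand molecule is a ring of six atoms, one sulfur and five carbons. S8 is bonded to C6 and to C9. C9 is the saturated ring carbon and carries two methyl groups. C4 carries the trimethylsilyl group and is double-bonded to C6, and C3 is double-bonded to C5. On the right the ring is gone. S8 is now a terminal atom, double-bonded to C6, and C6 carries one hydrogen on both sides of the arrow. The chain runs from C4 through C5 and C3 to C9, which now ends the chain with its two methyl groups. S8-C9 breaks. S8-C6 rises to a double bond, C4-C6 drops to a single bond, C5-C4 rises to a double bond, C3-C5 drops to a single bond, and C9-C3 rises to a double bond. Walk round the ring from sulfur and every ring bond changes as drawn. The ring has two double bonds and the open chain has three. The trimethylsilyl group stays on C4 and the methyl groups stay on C9.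

The forecaster reasoned that the new carbon-sulfur double bond was the weak point of the product. The forecaster judged it weak next to the carbon-sulfur single bond and the carbon-carbon double bond it replaced. The forecaster concluded that the open chain would be less stable than the ring, and that the step would therefore run uphill. The forecaster inferred that an uphill step would have a late transition state. S8-C9 should then be stretched past a normal single bond at that point. The forecaster argued that the two methyl groups on C9 would weaken S8-C9 and help the break along. The forecaster assumed that the ring opening's own barrier would come on top of the uphill reaction energy, and that the help from the methyl groups would offset part of it.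

Geometry comes first in what the calculation holds. Along the path the bonds change in one stage. The saddle point between the two ends carries a single imaginary frequency of 252i cm-1. For the bond that breaks, the optimised structures have S8-C9 at 1.86 Å at the reactant end of the path and S8-C9 at 2.66 Å at the transition state. The forecast of 2.40 Å for S8-C9 is 0.26 Å shorter than the calculated value.

What happens to the electrons on the two atoms of that bond? Bond orders are Wiberg bond orders in the IAO basis and charges are IAO charges, at B3LYP-D3(BJ)/def2-SVP. Sulfur goes from a charge of 0.16 e on S8 at the reactant end of the path to a charge of -0.07 e on S8 at the transition state. Its old partner goes from a charge of -0.01 e on C9 at the reactant end of the path to a charge of 0.13 e on C9 at the transition state.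

How far have the ring bonds come by the saddle point? The breaking bond stands at an S8-C9 bond order of 0.26. The three bonds drawn double on the right show an S8-C6 bond order of 1.57, a C9-C3 bond order of 1.48 and a C5-C4 bond order of 1.43. The two bonds drawn double on the left show a C3-C5 bond order of 1.36 and a C4-C6 bond order of 1.34. S8-C9 has covered 76% of the way to its product bond order. The blind forecast that the transition state would be late holds: this is a late transition state.

That leaves the energies. Energies are given in electronic energy at ωB97M-V/def2-TZVP//B3LYP-D3(BJ)/def2-SVP in the gas phase and a barrier is counted from the reactant at its lowest located minimum, unless something else is named. Going from ring to open chain comes with an 18.2 kcal/mol reaction energy at ωB97M-V/def2-TZVP//B3LYP-D3(BJ)/def2-SVP in the gas phase, in electronic energy, between the reactant and the product, each at its lowest located minimum.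

What does a surrounding medium do to the climb? The barrier, counted from the reactant at its lowest located minimum, moves by 0.6 kcal/mol on the way from the gas phase into the SMD (solvation model based on density) continuum model of acetonitrile, at B3LYP-D3(BJ)/def2-SVP, in electronic energy: the two values count as about the same. The barrier, counted from the reactant at its lowest located minimum, moves by 0.4 kcal/mol on the way from the gas phase into the SMD (solvation model based on density) continuum model of toluene, at B3LYP-D3(BJ)/def2-SVP, in electronic energy: the two values count as about the same.

And how high is the climb itself? Keeping the structures of the saddle point and of the minima on both sides as B3LYP-D3(BJ)/def2-SVP gave them, the barrier in electronic energy above the reactant at its lowest located minimum in the gas phase is 24.9 kcal/mol at B3LYP-D3(BJ)/def2-SVP, 25.2 kcal/mol at B3LYP-D3(BJ)/def2-TZVP, 30.6 kcal/mol at M06-2X/6-311+G(d,p), 29.0 kcal/mol at PBE0-D3(BJ)/def2-SVP and 32.9 kcal/mol at ωB97M-V/def2-TZVP. The blind forecast of 27.0 kcal/mol for the barrier in electronic energy above the reactant at its lowest located minimum at ωB97M-V/def2-TZVP//B3LYP-D3(BJ)/def2-SVP in the gas phase lies 5.9 kcal/mol under the calculated value.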